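Take this reaction, and keep the labels in view as you read it: `[CH2:4]=[S+:3][O-:9].C[C:1]#[C:8]C>>C[C:1]1=[C:8](C)[O:9][S:3][CH2:4]1`. Which bonds have to be made, and which broken? Two bonds form, C4-C1 and O9-C8, and no bond breaks outright. Two of the old bonds are drawn with a new order: C4-S3 drops to a single bond, and C1-C8 drops from a triple to a double bond. S3-O9 is drawn single on both sides.

Now walk along the three heavy atoms of `[CH2:4]=[S+:3][O-:9]`. C4 is a methylene end, joined to S3 by a double bond. S3 stands in the middle with a formal plus charge, and O9 is the other end, with a formal minus charge. Where do the new bonds go on this chain? They go on its two ends, C4 and O9; S3 takes no new partner.

And the other partner? `C[C:1]#[C:8]C` is a chain of four carbons with a triple bond in the middle, and each carbon of the triple bond carries one methyl group. These two carbons are alike as drawn: C1 and C8 differ by label alone.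

What do you get when each end finds its carbon? C4 joins C1, O9 joins C8, and a ring closes: `C[C:1]1=[C:8](C)[O:9][S:3][CH2:4]1`. Go round it and you meet C1, C8, O9, S3 and C4, five atoms in all. The double bond lies between C1 and C8, each carrying its methyl group. C4 keeps its two hydrogens and has single bonds to S3 and C1. The formal charges are gone: S3 has two single bonds, one to C4 and one to O9, and O9 has two, one to S3 and one to C8.

All of this happens in one step, across one saddle point, and there the reacting atoms form a ring of five atoms. How high is that pass?

No structure was relaxed in a solvent: each number there rests on single points at the gas-phase geometries and is set against the gas phase; energies are electronic, at B3LYP-D3(BJ)/def2-SVP, the barrier counted from the complex of the two partners; 0.5 kcal/mol or less counts as about the same. The calculation finds a barrier of 20.1 kcal/mol in the gas phase. For acetonitrile, the conductor-like model raises the barrier by 1.0 kcal/mol; SMD leaves it unchanged to the tenth of a kcal/mol: the second counts as about the same as in the gas phase. For toluene, the conductor-like model raises the barrier by 0.6 kcal/mol; SMD lowers it by 0.5 kcal/mol: the second counts as about the same as in the gas phase. In the conductor-like model the barrier comes out about the same in acetonitrile and in toluene: 0.4 kcal/mol apart. By charge is meant the IAO charge. The labelled atoms are C4, S3 and O9 of the chain and C1 and C8 of the triple bond: C4-C1 and O9-C8 form, C4-S3 drops to a single bond, C1-C8 drops to a double bond, and S3-O9 is drawn single on both sides. The labelled atoms bear 0.44 e less charge, whatever its sign, at the transition state than at the reactant end of the path. Take 100 steps computed alike whose labelled atoms bear over 0.10 e less charge, signs aside, at the transition state: acetonitrile in the conductor-like model lowers the barrier in 31 of them, leaves it about the same in 37 and raises it in 32; this step is among the 32 with the higher barrier; in SMD acetonitrile leaves this step's barrier about the same.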